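In `C=CC[N+:4](=[CH2:7])[O-:3]` the allyl group sits on N4, which bears the formal positive charge and has two further partners: the methylene carbon C7, joined by a double bond, and O3, joined by a single bond and bearing the formal negative charge. C7 has two hydrogens and no other substituent. In `CO[C:8]#[CH:2]` the methoxy group sits on C8, one end of the triple bond, and the other end, C2, bears a single hydrogen. The reaction as drawn is `C=CC[N+:4](=[CH2:7])[O-:3].CO[C:8]#[CH:2]>>C=CC[N:4]1[CH2:7][C:8](OC)=[CH:2][O:3]1`. Reading across the arrow, C7 and O3 are the two ends of the chain C7, N4, O3, and C8 and C2 are the two carbons of the triple bond, so each end of the chain meets one alkyne carbon. Two bonds form: C7-C8 joins the methylene carbon to the carbon with the methoxy group, and O3-C2 joins the oxygen to the carbon with the hydrogen. C7-N4 drops to a single bond. C8-C2 drops to a double bond, which bears the methoxy group at C8 and the hydrogen at C2. N4-O3 is drawn as a single bond on both sides of the arrow. The formal charges on N4 and O3 are absent from the product, `C=CC[N:4]1[CH2:7][C:8](OC)=[CH:2][O:3]1`, whose ring has five members: N4, C7, C8, C2 and O3. In that ring the methoxy group stands on C8, next to the methylene carbon, and the allyl group stands on N4, next to O3. The carbon-carbon double bond of the allyl group is drawn unchanged on both sides, and none of its atoms carries a label. At the saddle point the reacting atoms form a ring of five atoms. How high is the barrier to reach it?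

No structure was relaxed in a solvent: each number there rests on single points at the gas-phase geometries and is set against the gas phase; energies are electronic, at B3LYP-D3(BJ)/def2-SVP, the barrier counted from the complex of the two partners; 0.5 kcal/mol or less counts as about the same. For this ring closure, the calculation gives a barrier of 15.2 kcal/mol in the gas phase. For acetonitrile, the conductor-like model raises the barrier by 2.4 kcal/mol; SMD raises it by 1.6 kcal/mol. For toluene, the conductor-like model raises the barrier by 1.3 kcal/mol; SMD raises it by 0.5 kcal/mol: the second counts as about the same as in the gas phase. In the conductor-like model the barrier comes out 1.1 kcal/mol higher in acetonitrile than in toluene. Charges are IAO charges. The labelled atoms are O3, N4 and C7 of the nitrone and C8 and C2 of the alkyne: C7-C8 and O3-C2 form at them, C7-N4 drops to a single bond, C8-C2 drops to a double bond, and N4-O3 links O3 to N4 on both sides of the arrow. At the transition state the labelled atoms bear 0.27 e less charge, signs aside, than at the reactant end of the path. Take 100 steps computed alike whose labelled atoms bear over 0.10 e less charge, signs aside, at the transition state: acetonitrile in the conductor-like model lowers the barrier in 31 of them, leaves it about the same in 36 and raises it in 33; this step is among the 33 with the higher barrier; in SMD acetonitrile raises this step's barrier.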